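`C=C(C)[C:6](O)([C-:4]=[NH2+:9])[CH2:2]O`

C6 carries a hydroxyl group, an isopropenyl group and a hydroxymethyl group, and its fourth neighbour is C4, which holds N9 by a double bond: `C=C(C)[C:6](O)([C-:4]=[NH2+:9])[CH2:2]O>>C=C(C)/[C:6](O)=[C:4](\[NH2:9])[CH2:2]O`. Sorted by what happens to the bonds, this step stands with steps that start from one molecule, from a public data set, recomputed alike, in which likewise a carbon-carbon bond forms, a carbon-carbon bond breaks, a carbon-carbon single bond becomes a double bond and a carbon-nitrogen double bond becomes a single bond. The class takes in which changing bonds share an atom and leaves out all else in a structure; in size the members go up to 10 non-hydrogen atoms.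

The molecule as a whole is neutral, with a formal negative charge on C4, which has two neighbours, and a formal positive charge on N9, which carries two hydrogens. C2 is the methylene carbon of the hydroxymethyl group, and the hydroxyl oxygen on it is the one neighbour it has beyond C6. The step shifts this whole group from one carbon to the next. The C2-C6 bond breaks and the C2-C4 bond forms. In the same step C6-C4 rises to a double bond and C4-N9 drops to a single bond. At the saddle point C2, C4 and C6 form a ring of three atoms, and N9 lies outside it. The product has a new C6-C4 double bond with an enol end and an enamine end: C4 now bears the amino group and the hydroxymethyl group, C6 the hydroxyl group and the isopropenyl group, and the formal charges are gone.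

Geometries from B3LYP-D3(BJ)/def2-SVP; on them electronic energies in the gas phase, barriers from the minimum at the reactant end of the path. From B3LYP/def2-SVP to B3LYP-D3(BJ)/def2-SVP this step's barrier goes from 27.0 kcal/mol to 27.1 kcal/mol: by +0.1 kcal/mol. The 137 steps of its class computed alike show +0.2 kcal/mol in the median for that change, eight of ten between -0.4 kcal/mol and +0.6 kcal/mol: this step lies inside that span. A small median move, +0.2 kcal/mol: the allowance is what to mind; for a next step of this class computed alike, add the class's median to its barrier at B3LYP/def2-SVP and allow 0.6 kcal/mol either way for the barrier at B3LYP-D3(BJ)/def2-SVP: the sum lay that near in eight of ten or more of the steps counted. If nothing is added, this step's barrier at B3LYP/def2-SVP is 0.1 kcal/mol off the one at B3LYP-D3(BJ)/def2-SVP; once the median is added the distance is 0.1 kcal/mol (the sum: 27.2 kcal/mol): within the allowance. The 137 steps counted include this step.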